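Two bonds have to be made in `O=C1CC[N+:9](=[CH2:3])[N-:6]1.C/[CH:2]=[N:4]/C>>C[C@H:2]1[N:6]2C(=O)CC[N:9]2[CH2:3][N:4]1C`: C3-N4 and N6-C2. As these close, C3-N9 drops to a single bond, and N4-C2 drops to a single bond as well. No bond is lost altogether.

As drawn, from left to right, this step is a 1,3-dipolar cycloaddition of an azomethine imine to an imine.

What do the two molecules bring to this? The dipole is a five-membered ring that holds N9 and N6 side by side. Two methylene groups and a carbonyl carbon complete that ring, and the carbonyl carbon is bound to N6. N9 carries the positive formal charge and the exocyclic methylene end C3, while N6 carries the negative formal charge. The imine has a methyl group on C2 and another on N4. In the product, a new five-membered ring runs through N6, C2, N4, C3 and N9, and it shares both nitrogens with the ring of the dipole.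

The saddle point between these structures, exo in shape, was optimised at B3LYP-D3(BJ)/def2-SVP, and so were the minima on both sides. Every other level below is a single point on those geometries.

How high is the barrier at the geometry's own level? Unless something else is named, an energy here is an electronic energy at B3LYP-D3(BJ)/def2-SVP in the gas phase, and a barrier is counted from the separated molecules. The calculation gives a 3.6 kcal/mol barrier in electronic energy above the separated molecules at B3LYP-D3(BJ)/def2-SVP in the gas phase.

What do the other levels give for this same saddle point? Two single points share one functional and differ in basis set. They give a 4.7 kcal/mol barrier in electronic energy above the separated molecules at M06-2X/6-31G(d)//B3LYP-D3(BJ)/def2-SVP in the gas phase and a 5.8 kcal/mol barrier in electronic energy above the separated molecules at M06-2X/6-311+G(d,p)//B3LYP-D3(BJ)/def2-SVP in the gas phase. A second pair is built the same way, and it gives a 4.3 kcal/mol barrier in electronic energy above the separated molecules at ωB97X-D/def2-SVP//B3LYP-D3(BJ)/def2-SVP in the gas phase and a 9.0 kcal/mol barrier in electronic energy above the separated molecules at ωB97X-D/def2-TZVP//B3LYP-D3(BJ)/def2-SVP in the gas phase. The remaining level gives a 7.5 kcal/mol barrier in electronic energy above the separated molecules at ωB97M-V/def2-TZVP//B3LYP-D3(BJ)/def2-SVP in the gas phase.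

What about the other end of the path, the product against the reactants? The geometry's own level opens with a -31.5 kcal/mol reaction energy in electronic energy between the separate, relaxed molecules of the two sides at B3LYP-D3(BJ)/def2-SVP in the gas phase. The first pair of single points gives a -37.3 kcal/mol reaction energy in electronic energy between the separate, relaxed molecules of the two sides at M06-2X/6-31G(d)//B3LYP-D3(BJ)/def2-SVP in the gas phase and a -34.1 kcal/mol reaction energy in electronic energy between the separate, relaxed molecules of the two sides at M06-2X/6-311+G(d,p)//B3LYP-D3(BJ)/def2-SVP in the gas phase. The second pair gives a -40.5 kcal/mol reaction energy in electronic energy between the separate, relaxed molecules of the two sides at ωB97X-D/def2-SVP//B3LYP-D3(BJ)/def2-SVP in the gas phase and a -31.5 kcal/mol reaction energy in electronic energy between the separate, relaxed molecules of the two sides at ωB97X-D/def2-TZVP//B3LYP-D3(BJ)/def2-SVP in the gas phase. The remaining level gives a -33.6 kcal/mol reaction energy in electronic energy between the separate, relaxed molecules of the two sides at ωB97M-V/def2-TZVP//B3LYP-D3(BJ)/def2-SVP in the gas phase.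

How large is each shift of the barrier against the geometry's own level? In the first pair, in electronic energy in the gas phase, the change from B3LYP-D3(BJ)/def2-SVP to M06-2X/6-31G(d)//B3LYP-D3(BJ)/def2-SVP raises the barrier, counted from the separated molecules, by 1.1 kcal/mol. With the other basis set of that pair, in electronic energy in the gas phase, the change from B3LYP-D3(BJ)/def2-SVP to M06-2X/6-311+G(d,p)//B3LYP-D3(BJ)/def2-SVP raises the barrier, counted from the separated molecules, by 2.2 kcal/mol. In the second pair, in electronic energy in the gas phase, the change from B3LYP-D3(BJ)/def2-SVP to ωB97X-D/def2-SVP//B3LYP-D3(BJ)/def2-SVP moves the barrier, counted from the separated molecules, by 0.7 kcal/mol, which counts as about the same. With the other basis set of this pair, in electronic energy in the gas phase, the change from B3LYP-D3(BJ)/def2-SVP to ωB97X-D/def2-TZVP//B3LYP-D3(BJ)/def2-SVP raises the barrier, counted from the separated molecules, by 5.4 kcal/mol. For the remaining level, in electronic energy in the gas phase, the change from B3LYP-D3(BJ)/def2-SVP to ωB97M-V/def2-TZVP//B3LYP-D3(BJ)/def2-SVP raises the barrier, counted from the separated molecules, by 3.9 kcal/mol.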